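`C[C:3](=[CH2:9])/[CH:2]=[CH:6]/C`

Bonds before anything else. One bond has to be made: C6-C9 forms. Nothing breaks outright. Around that new bond the chain rearranges itself. C3-C9 drops to a single bond. C3-C2 rises to a double bond. C2-C6 drops to a single bond. That is the whole list, four bonds, and I write the change out in full as `C[C:3](=[CH2:9])/[CH:2]=[CH:6]/C>>C[C:3]1=[CH:2][CH:6](C)[CH2:9]1`.

Now I look at the starting structure, `C[C:3](=[CH2:9])/[CH:2]=[CH:6]/C`. C9 is the methylene end. C3 carries a methyl group and is joined to C2. C2 is joined to C6, and C6 carries the other methyl group. The chain runs C9, C3, C2, C6. Joining its two ends closes a ring, and the ring as drawn has four members. At the transition state the reacting atoms form a ring of four atoms as well, on both paths.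

Is there a fork? I compare the two product sides. Path 1 ends at `C[C:3]1=[CH:2][CH:6](C)[CH2:9]1`. Path 2 ends at `C[C:3]1=[CH:2][C@@H:6](C)[CH2:9]1`. The atoms are linked in the same way in both. The list of changing bonds is the same in both. The difference is in the drawing of C6: on path 2 the configuration at C6 is written out, on path 1 it is left open. C6 is the one ring carbon that bears a hydrogen, a methyl group and two different ring neighbours. But the two paths are one and the same reaction, and that reaction gives both enantiomers. Any gap between the paths' numbers comes only from the shapes of the structures computed, not from the hand or stereo mark drawn. I keep the two apart by their names, path 1 and path 2, and by nothing else.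

What is open, then? Do the two saddle points differ in geometry or in charge? Where along the way does each saddle point lie? How high is each barrier? How far apart are the two? What does each ring closure come to in energy?

I take the saddle points as my opening question. A word on terms: bond orders are Wiberg bond orders in the IAO basis and charges are IAO charges, at B3LYP-D3(BJ)/def2-SVP. In the optimised structures, the two paths are about the same in the C6-C9 distance, the charge on C9 and the charge on C6, all at the transition state. As for the place on the way, the transition state is central in both paths.

Now the heights. The convention comes in here: barriers are counted from the minimum at the reactant end of the path; unless something else is named they are given in electronic energy, in the gas phase, at ωB97M-V/def2-TZVP//B3LYP-D3(BJ)/def2-SVP. Set side by side, the barrier in electronic energy above the minimum at the reactant end of the path at ωB97M-V/def2-TZVP//B3LYP-D3(BJ)/def2-SVP in the gas phase on path 1, 42.8 kcal/mol, and that on path 2, 42.8 kcal/mol, are about the same. I take one further value for each path. Path 1 has a 42.5 kcal/mol barrier in electronic energy above the minimum at the reactant end of the path at B3LYP-D3(BJ)/def2-SVP in the gas phase on path 1. Path 2 has a 42.5 kcal/mol barrier in electronic energy above the minimum at the reactant end of the path at B3LYP-D3(BJ)/def2-SVP in the gas phase on path 2.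

Then the two ends of each path. What does the ring come to against the open chain? In the calculation, the reaction energy in electronic energy between the minima at the two ends of the path at ωB97M-V/def2-TZVP//B3LYP-D3(BJ)/def2-SVP in the gas phase on path 1, 5.9 kcal/mol, and that on path 2, 5.9 kcal/mol, are about the same.

That leaves the gap and the verdict. For the gap, the barrier in electronic energy above the minimum at the reactant end of the path at ωB97M-V/def2-TZVP//B3LYP-D3(BJ)/def2-SVP in the gas phase of path 2 and that of path 1 lie 0.0 kcal/mol apart, which counts as about the same. On these barriers, path 1 and path 2 lie too close to tell apart, and since they are the same reaction there is no winner to name.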